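`C[C:6]#[N+:1][CH2-:5].COc1cccc([C:3]#[C:8]C)c1`

Look first at what stays the same in both reactions. One partner is `C[C:6]#[N+:1][CH2-:5]`, with a methylene end at C5, N1 in the middle and C6 carrying a methyl group. The other partner is an alkyne: C8 carries a methyl group and C3 carries an aryl ring. For the 3-methoxyphenyl member you draw `C[C:6]#[N+:1][CH2-:5].COc1cccc([C:3]#[C:8]C)c1>>COc1cccc([C:3]2=[C:8](C)[C:6](C)=[N:1][CH2:5]2)c1`, and for the pentafluorophenyl member you draw `C[C:6]#[N+:1][CH2-:5].C[C:8]#[C:3]c1c(F)c(F)c(F)c(F)c1F>>C[C:6]1=[N:1][CH2:5][C:3](c2c(F)c(F)c(F)c(F)c2F)=[C:8]1C`. In both reactions two new bonds form, C6-C8 and C5-C3. Each product holds a five-membered ring.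

So what has been changed? Just the group on C3: 3-methoxyphenyl in one reaction, pentafluorophenyl in the other. And where does that group sit? Directly on an atom that gains a bond, and next to C8, which gains the other one. That leaves you with open questions. What does this swap do to the barrier? What does each new bond look like at the transition state?

Energies are given in electronic energy at ωB97M-V/def2-TZVP//B3LYP-D3(BJ)/def2-SVP in the gas phase, unless something else is named, and a barrier is counted from the complex of the two partners. How high is the barrier in each case? From the pentafluorophenyl member to the 3-methoxyphenyl member the barrier in electronic energy above the complex of the two partners at ωB97M-V/def2-TZVP//B3LYP-D3(BJ)/def2-SVP in the gas phase goes up by 3.4 kcal/mol, from 11.0 kcal/mol to 14.4 kcal/mol.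

Now open up the two transition states. Bond orders are Wiberg bond orders in the IAO basis and charges are IAO charges, at B3LYP-D3(BJ)/def2-SVP. The group stands on C3. The bond to ask about next is C5-C3, the one that closes on the changed atom. How long is it? C5-C3 at the transition state of the pentafluorophenyl member, 2.64 Å, is longer than that bond at the transition state of the 3-methoxyphenyl member, 2.58 Å.

And C6-C8, at the other end of the alkyne? Set it beside C5-C3 in each member: C5-C3 at the transition state of the pentafluorophenyl member, 2.64 Å, is longer than C6-C8, 2.34 Å, and C6-C8 at the transition state of the 3-methoxyphenyl member, 2.36 Å, is shorter than C5-C3, 2.58 Å. How far has each bond come in the 3-methoxyphenyl member? C6-C8 and C5-C3 are about equally far along at the transition state of the 3-methoxyphenyl member. Where on the path do the two saddle points stand? The transition state is early in both members.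

Now turn to the charges, and look at C8, the alkyne carbon that meets C6. The charge on C8 at the transition state of the pentafluorophenyl member, -0.01 e, is more positive than that at the transition state of the 3-methoxyphenyl member, -0.05 e. What about the other reacting atoms? The two members are about the same in the C6-C8 distance, the charge on C6, the charge on C5 and the charge on C3, all at the transition state.

Where does the step end, once you follow it down to the product? The reaction energy in electronic energy between the minima at the two ends of the path at ωB97M-V/def2-TZVP//B3LYP-D3(BJ)/def2-SVP in the gas phase for the 3-methoxyphenyl member, -90.4 kcal/mol, is higher than that for the pentafluorophenyl member, -92.6 kcal/mol.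

Now go back to the question you began with. How does the C5-C3 distance at the transition state go with the barrier in this pair?

In this pair the lower barrier in electronic energy above the complex of the two partners at ωB97M-V/def2-TZVP//B3LYP-D3(BJ)/def2-SVP in the gas phase goes with the longer C5-C3 distance at the transition state.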